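What has to be made and broken in `COC(=O)Cc1ccc[n:2]c1.C[C:7](=[O:9])[O:3][OH:5]>>COC(=O)Cc1ccc[n+:2]([O-:5])c1.C[C:7]([OH:9])=[O:3]`?

As drawn, from left to right, this step is an oxidation of a pyridine at nitrogen to its N-oxide by a peracid.

Two bonds are new on the product side: N2-O5 forms, and H5-O9 forms. Two are gone: O5-H5 breaks, and O5-O3 breaks.

The pyridine `COC(=O)Cc1ccc[n:2]c1` has N2 as its ring nitrogen, and its side chain, a methylene joined to a methyl ester group, stands meta to N2. The peracid `C[C:7](=[O:9])[O:3][OH:5]` is peracetic acid; its carbonyl carbon C7 carries O9 by a double bond and O3 by a single bond, O3 is joined to O5, and H5 stands on O5. O5 is the atom that changes molecule: on the right it stands on N2 in `COC(=O)Cc1ccc[n+:2]([O-:5])c1`, the N-oxide of the pyridine, where N2 carries a formal positive charge and O5 a formal negative charge. The other product, `C[C:7](=[O:3])[OH:9]`, is acetic acid, in which the former H5 stands on O9. In that acid O3 is the carbonyl oxygen: O3-C7 rises to a double bond, and C7-O9 drops to a single bond. Each of the four molecules is neutral overall, the pair of formal charges lying within the N-oxide.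

Throughout this class two molecules become two others; both reaction energies are differences between the separate, relaxed molecules of the two sides, product side less reactant side; the level is B3LYP-D3(BJ)/def2-SVP in the gas phase, for geometries and harmonic frequencies too; free energies are for ideal gases at 298.15 K, each species at 1 atm.

For this step the calculation gives a reaction energy of -25.5 kcal/mol in electronic energy and of -25.0 kcal/mol in free energy: its correction is +0.5 kcal/mol.

Taking every class together, over 2,071 computed steps in which two molecules become two others, none larger than 23 non-hydrogen atoms, the middle one of the corrections is +1.9 kcal/mol; four in five stay between +0.1 kcal/mol and +3.7 kcal/mol; for a similar step of a class not counted here: add 1.9 kcal/mol to its electronic reaction energy; margin 1.8 kcal/mol. A step run backwards has the opposite correction, though, so that estimate holds only for steps like those counted.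

In this class by itself 58 steps are counted: a median correction of +1.0 kcal/mol, with four in five from +0.8 kcal/mol to +1.7 kcal/mol; this step's own correction lies under that range.

On a further step of the class the estimate of the reaction energy in free energy is its electronic reaction energy plus 1.0 kcal/mol, give or take 0.7 kcal/mol (how far that range reaches from its median); the two margins come from how far the corrections scatter; the error of the level itself is in neither.

On this step the coarser rule gives -23.6 kcal/mol against -25.0 kcal/mol computed: 1.4 kcal/mol apart, inside the coarser rule's margin of 1.8 kcal/mol.

The class's rule yields -25.5 kcal/mol plus 1.0 kcal/mol, that is -24.5 kcal/mol, and leaves 0.5 kcal/mol to the computed -25.0 kcal/mol: inside the class's margin of 0.7 kcal/mol; here the class's rule comes nearer; a step beyond the end of the class's range that lies nearer the median can still lie inside the class's margin, which is that range's longer side.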